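Groups at the reacting atoms come first, straight off the drawing: `[NH:3]=[CH2:4].[H]/N=[C:5](/C(=O)O)[NH:9]C>>[H]/N=[C:5](/C(=O)O)[NH:3][CH2:4][NH:9]C`. Steps of two public data sets, computed anew, with the same pattern of forming, breaking and order-changing bonds between the same elements make up its class.

The small molecule, `[CH2:4]=[NH:3]`, is methanimine. C4 is a methylene end with two hydrogens, double-bonded to N3, and N3 carries one hydrogen. The other molecule, `[H]/N=[C:5](\[NH:9]C)C(=O)O`, is an amidine with a carboxylic acid group on its amidine carbon. That carbon is C5, and it bears three groups: the carboxylic acid group, an imine nitrogen with one hydrogen, and N9. N9 carries one hydrogen and a methyl group. The acid group, the imine nitrogen on C5 and the methyl group on N9 stay as drawn on both sides.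

Now the changes, all in the same step. Two bonds form: C4-N9 and N3-C5. One bond breaks: N9-C5. C4-N3 drops to a single bond. So N9 goes from C5 over to C4, and N3 takes the open place on C5. Each of the two reacting nitrogens carries one hydrogen on both sides of the arrow, so no hydrogen changes its atom. At the saddle point the reacting atoms N3, C4, N9 and C5 form a ring of four atoms.

The product, `[H]/N=[C:5](\[NH:3][CH2:4][NH:9]C)C(=O)O`, has a new chain running from C5 through N3 and C4 to N9. C4 is now a methylene between two nitrogens, and C5 now bears N3 next to its acid group and its imine nitrogen.

Electronic energies in the gas phase, barriers from the separated molecules; both levels on geometries from B3LYP-D3(BJ)/def2-SVP. 51.2 kcal/mol at B3LYP/def2-SVP, 44.4 kcal/mol at B3LYP-D3(BJ)/def2-SVP: this step's barrier moves by -6.8 kcal/mol between the two. Of its class 106 steps are computed alike: for them that move has a median of -6.7 kcal/mol, and eight of ten lie between -8.1 kcal/mol and -5.1 kcal/mol: this step lies inside that span. The barrier at B3LYP/def2-SVP with the class's median added came within 1.6 kcal/mol of the barrier at B3LYP-D3(BJ)/def2-SVP in eight of ten or more of these steps: allow for as much on a next step of the class. On this step itself 51.2 kcal/mol with the median added gives 44.5 kcal/mol, 0.1 kcal/mol from the 44.4 kcal/mol at B3LYP-D3(BJ)/def2-SVP: within that allowance; without the median added the miss is 6.8 kcal/mol; this step is itself among the 106 steps counted.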